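`COC(=O)[CH-:9][S@@+:3](C)[CH2:1][CH:4]=[CH2:8]`

The bond that has to form is C8-C9, and the bond that has to break is C1-S3, in this reaction: `COC(=O)[CH-:9][S@@+:3](C)[CH2:1][CH:4]=[CH2:8]>>COC(=O)[C@@H:9]([CH2:8][CH:4]=[CH2:1])[S:3]C`. The step drawn here, read from left to right, is a [2,3]-sigmatropic rearrangement of an allylic sulfonium or ammonium ylide. On the left stands an overall neutral molecule that carries two formal charges, the plus on S3 and the minus on C9. S3 is bonded to three carbons: a methyl group, C9, and C1, which is the start of an allyl chain running from C1 through C4 to C8. C4 and C8 share the double bond of that chain, and C8 is its methylene end. C9 carries one hydrogen and a methyl ester group. S3 is drawn with a defined configuration. On the right stands an uncharged thioether, and both formal charges are gone. S3 is bonded to two carbons, its methyl group and C9. C8-C4 drops to a single bond and C4-C1 rises to a double bond, which makes C1 the methylene end of the alkene. C9 now holds four different groups: its hydrogen, the methyl ester group, the sulfur with its methyl, and C8. It is drawn with a defined configuration. By reaction energy is meant the difference between the reactant and the product, each at its lowest located minimum; all energies are electronic energies in the gas phase; the geometries come from B3LYP-D3(BJ)/def2-SVP and stay the same at both levels. The reaction energy of this step is -36.5 kcal/mol at B3LYP-D3(BJ)/def2-SVP, -31.1 kcal/mol at B3LYP-D3(BJ)/def2-TZVP; that is a shift of +5.4 kcal/mol. Within the class, over 43 counted steps, the same change of level shifts the reaction energy by +5.6 kcal/mol in the median, by +1.6 kcal/mol to +6.2 kcal/mol in eight of ten; this step is among those counted and lies inside that span. As to a further step of the class, the class's rule gives its reaction energy at B3LYP-D3(BJ)/def2-TZVP as the one at B3LYP-D3(BJ)/def2-SVP plus 5.6 kcal/mol, allowing 4.0 kcal/mol, that span's farthest reach from its median; the margin is on the shift between the two levels alone, not on how accurate either level is. This step by the rule: -36.5 kcal/mol plus 5.6 kcal/mol comes to -30.9 kcal/mol; the value computed at B3LYP-D3(BJ)/def2-TZVP is -31.1 kcal/mol, 0.2 kcal/mol away, inside the margin.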